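Start with what you can see on the drawing: which groups sit on the reacting atoms, and which sit next to them. In the first molecule, `[CH:1]#[N+:9][S-:3]`, C1 carries one hydrogen and is joined by a triple bond to N9. N9 has the formal positive charge, and S3, bonded to N9, has the formal negative charge. This chain of three atoms has a carbon at one end and a sulfur at the other, and those two end atoms are the ones that take on new bonds. In the second molecule, `C[C:2](C)=[CH:4]c1ccccc1`, C2 carries two methyl groups, and C4 carries one hydrogen and a phenyl group. C2 and C4 are joined by a double bond, so you can tell the two ends of that bond apart by their groups.

You can see the whole change in one line: `[CH:1]#[N+:9][S-:3].C[C:2](C)=[CH:4]c1ccccc1>>C[C:2]1(C)[CH:1]=[N:9][S:3][C@@H:4]1c1ccccc1`. The step drawn here, read from left to right, is a 1,3-dipolar cycloaddition of a nitrile sulfide to an alkene.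

Now read the labels across the arrow. C1 ends up bonded to C2, the carbon with the two methyl groups, and S3 ends up bonded to C4, the carbon with the phenyl group. So C1-C2 forms and S3-C4 forms. C2-C4 drops to a single bond, and C1-N9 is drawn double on the right of the arrow. N9 and S3 stay bonded to each other. The product as drawn holds a five-membered ring. C2 keeps both methyl groups, C4 keeps its phenyl group, and these two atoms stand next to each other in the ring.

For what comes next, fix the terms: the level is B3LYP-D3(BJ)/def2-SVP in the gas phase and the energies are given in electronic energy, unless something else is named; a barrier is counted from the complex of the two partners. The bond orders are of Wiberg's kind, in the IAO basis and the charges are IAO charges.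

Now follow the reaction from the reactant end. Where does the transition state lie? The transition state comes at 22% of the stretch of the path in which the bonds change. And how far have the bond changes come there? Judged by how far the bond changes have come at the transition state, 25% on average (under 40% early, over 60% late), the transition state is early; the per cent of the stretch says where it lies on the way, which is another measure. Look at C1 and C2, then at S3 and C4: at 22% of the stretch of the path in which the bonds change the electronic energy at B3LYP-D3(BJ)/def2-SVP in the gas phase is 13.6 kcal/mol above the complex of the two partners, with C1-C2 at 2.19 Å (bond order 0.29), S3-C4 at 2.97 Å (0.20).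

How high is the climb? The calculation gives a barrier of 13.6 kcal/mol in electronic energy above the complex of the two partners at B3LYP-D3(BJ)/def2-SVP in the gas phase. Beside it stands a barrier of 18.6 kcal/mol in electronic energy above the complex of the two partners at ωB97M-V/def2-TZVP//B3LYP-D3(BJ)/def2-SVP in the gas phase.

Do C1-C2 and S3-C4 change together, or one after the other? Along the path S3-C4 lags behind C1-C2. C1-C2 is half changed at 31% of the stretch of the path in which the bonds change, and S3-C4 is half changed at 46% of that stretch. The path has a single stage.

Now look again at C1 and C2, and at S3 and C4: at 99% of the stretch of the path in which the bonds change the electronic energy at B3LYP-D3(BJ)/def2-SVP in the gas phase is 28.4 kcal/mol below the complex of the two partners, with C1-C2 at 1.53 Å (bond order 0.96), S3-C4 at 2.07 Å (0.86). The point at 99% of that stretch is not the path's end: its energy stands 7.6 kcal/mol above the minimum at the product end of the path. The calculation finds a -36.0 kcal/mol reaction energy in electronic energy between the minima at the two ends of the path at B3LYP-D3(BJ)/def2-SVP in the gas phase. B3LYP-D3(BJ)/def2-SVP puts this step's reaction energy too high: on the same geometries ωB97M-V/def2-TZVP gives -44.9 kcal/mol.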